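`CC[C:1]1=[CH:6][CH2:9][N:5]=[N:7][CH2:2]1`

An ethyl group sits on C1 of the ring `CC[C:1]1=[CH:6][CH2:9][N:5]=[N:7][CH2:2]1`, and C1 is double-bonded to C6, which carries one hydrogen. The other ring neighbour of C1 is the methylene carbon C2, and the other ring neighbour of C6 is the methylene carbon C9. On the product side stand `CC[C:1]([CH:6]=[CH2:9])=[CH2:2]` and `[N:5]#[N:7]`. As drawn, from left to right, this step is a retro-Diels-Alder loss of dinitrogen from a 3,6-dihydropyridazine to a diene. The starting molecule is a six-membered ring of four carbons and two nitrogens. N5 and N7 are joined by a double bond, with N5 bonded to C9 and N7 bonded to C2. One product is an open-chain diene with C9 and C2 as its two methylene ends; the other is dinitrogen, made of N5 and N7. C9-N5 breaks, and C2-N7 breaks. C9-C6 rises to a double bond and C1-C2 rises to a double bond, while C6-C1 drops to a single bond. N7-N5 rises to a triple bond. Both levels are run on one set of geometries, from B3LYP-D3(BJ)/def2-SVP; reaction energies are differences between the separate, relaxed molecules of the two sides; the comparison is of electronic energies in the gas phase. This step's reaction energy is -34.2 kcal/mol at B3LYP/def2-SVP and -30.6 kcal/mol at B3LYP-D3(BJ)/def2-SVP, a shift of +3.6 kcal/mol. Over 345 counted steps of this class, the shift has its median at +3.9 kcal/mol; +3.3 kcal/mol to +5.6 kcal/mol holds eight of ten; this step is among those counted and lies inside that span. For a further step of this class, its reaction energy at B3LYP/def2-SVP plus 3.9 kcal/mol stands for the one at B3LYP-D3(BJ)/def2-SVP; 1.7 kcal/mol is the margin, that span's farthest reach from its median; the margin tells how well the one level can stand in for the other in this class, not how accurate either is. This step by the rule: -34.2 kcal/mol plus 3.9 kcal/mol comes to -30.3 kcal/mol; the calculation at B3LYP-D3(BJ)/def2-SVP has -30.6 kcal/mol; the difference, 0.3 kcal/mol, is inside the margin. This step's reaction energy is better taken from ωB97M-V/def2-TZVP, which on the same geometries gives -35.7 kcal/mol.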